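At the reactant end of the path, before any bond has started to change, the molecule on the bench of the mind is `C[Si](C)(C)C[C:6]1=[CH:4][CH2:5][CH2:3]1`: a ring of four carbons, C6, C4, C5 and C3, with one double bond in it, between C6 and C4, and a side chain on C6. The whole change as drawn is `C[Si](C)(C)C[C:6]1=[CH:4][CH2:5][CH2:3]1>>C[Si](C)(C)C[C:6]([CH:4]=[CH2:5])=[CH2:3]`. The step drawn here, read from left to right, is an electrocyclic ring opening of a cyclobutene.

Take the ring atom by atom, the way you would check a scheme before ordering anything. C6 is an alkene carbon with no hydrogen on it. It is bonded to C4, to C3 and to the side chain, which is a methylene carrying a trimethylsilyl group. The silicon therefore stands one carbon away from the ring, and three methyl groups fill its other positions. C4 is the other alkene carbon and carries one hydrogen. C5 and C3 are plain ring methylenes with two hydrogens each and nothing else attached. C3 has the substituted carbon C6 as its neighbour, whereas C5 has C4, the carbon with the hydrogen.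

Now follow the arrow. C5-C3 is the ring bond that touches neither alkene carbon, and it breaks. That is the one sigma bond lost, and the ring goes with it. No bond forms between atoms that were apart in the reactant, and no hydrogen moves. The rest is a reshuffling of bond orders along the same carbon chain. C5-C4 rises to a double bond. C6-C3 rises to a double bond. C4-C6 drops to a single bond.

What comes out is `C[Si](C)(C)C[C:6]([CH:4]=[CH2:5])=[CH2:3]`, an open-chain diene. C3 and C5 are now its two terminal methylenes, and C6 and C4 are its two inner carbons. The side chain still sits on C6, now an inner carbon of the diene, and the methylene and the trimethylsilyl group are drawn the same on both sides of the arrow. Between these two structures lies one saddle point, and a path was followed from it down to both ends.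

At B3LYP-D3(BJ)/def2-SVP in the gas phase: electronic energies, counted from the minimum at the reactant end of the path; a bond's progress is the share made of its change in Wiberg bond order between the path's two ends. The barrier comes to 36.0 kcal/mol, the reaction energy to -6.5 kcal/mol. At the saddle point C5-C3 measures 2.15 Å (bond order 0.63). The 210 steps of its class, computed alike, have a median of 45% for how far the breaking bond has come at the saddle point, and eight of ten lie between 41% and 49%; here it is 40%: this step lies at the lower edge of that span, within a point of its end. Up to a reaction energy of -9.5 kcal/mol, their median, these steps make up the more downhill half, with saddle points at a median of 46%; the other half at 43%: 3 points apart, the more downhill half the further along, but step by step no tie bears it out (a correlation of +0.08 between reaction energy and progress): in this class the two halves do not part clearly; this step is of the less downhill half. Three classes, computed alike and ordered by their median reaction energies, each with that median and, behind it, the median of how far the bonds have come at its saddle points: 46 steps of the kind a 1,3-dipolar cycloaddition of a nitrile ylide to an alkyne: -91.5 kcal/mol, 16%; 657 steps of the kind a 1,3-dipolar cycloaddition of a diazo compound to an alkene: -23.3 kcal/mol, 34%; this step's own class, 210 steps: -9.5 kcal/mol, 45%. Eight of ten or more of the steps of this step's class keep within 4 points of its median; allow for as much on a next step of the class. At the more reliable ωB97M-V/def2-TZVP the median reaction energy for the 1,3-dipolar cycloaddition of a diazo compound to an alkene would be about -31 kcal/mol in place of -23.3 kcal/mol.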